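`C/[CH:5]=[CH:4]/[CH:9]=[CH2:6].O=C(C(F)(F)F)[CH:8]=[CH2:7]`

Let us draw the ring of atoms in which the bonds change: C5, C4, C9, C6, C7, C8, six reacting atoms closed into a ring at the saddle point. Four of them come from the diene `C=C/C=C/C`, held s-cis, and two from the vinyl group of the trifluoromethyl ketone `C=CC(=O)C(F)(F)F`; the approach we look at is the endo one. With labels the whole step is `C/[CH:5]=[CH:4]/[CH:9]=[CH2:6].O=C(C(F)(F)F)[CH:8]=[CH2:7]>>C[C@@H:5]1[CH:4]=[CH:9][CH2:6][CH2:7][C@@H:8]1C(=O)C(F)(F)F`.

We read the changes off the drawing. C6-C7 forms and C5-C8 forms, and these two new bonds give the cyclohexene `C[C@@H:5]1[CH:4]=[CH:9][CH2:6][CH2:7][C@@H:8]1C(=O)C(F)(F)F`. C6-C9 drops to a single bond, C4-C5 drops to a single bond, C7-C8 drops to a single bond. C9-C4 rises to a double bond. C5 carries the methyl group, C8 carries the trifluoroacetyl group, and in the product they are neighbours.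

Now we need an energy, and an energy always belongs to some level. Our convention: what follows is electronic energy at B3LYP-D3(BJ)/def2-SVP in the gas phase wherever nothing else is named, with each barrier counted from the separated molecules. The saddle point and the minima on both sides were optimised there; every other level is a single point on those structures. How many kcal/mol does the barrier differ when we change the level, and which way?

We take the shifts level by level, beginning with the same name stripped of its dispersion term: going from B3LYP-D3(BJ)/def2-SVP to B3LYP/def2-SVP//B3LYP-D3(BJ)/def2-SVP, in electronic energy in the gas phase, raises the barrier, counted from the separated molecules, by 10.6 kcal/mol. Keeping that term and changing the basis set, going from B3LYP-D3(BJ)/def2-SVP to B3LYP-D3(BJ)/def2-TZVP//B3LYP-D3(BJ)/def2-SVP, in electronic energy in the gas phase, raises the barrier, counted from the separated molecules, by 4.7 kcal/mol. For the next functional name on our board, going from B3LYP-D3(BJ)/def2-SVP to PBE0-D3(BJ)/def2-TZVP//B3LYP-D3(BJ)/def2-SVP, in electronic energy in the gas phase, raises the barrier, counted from the separated molecules, by 2.2 kcal/mol. Then the remaining pair, one basis set and then the other: going from B3LYP-D3(BJ)/def2-SVP to ωB97X-D/def2-SVP//B3LYP-D3(BJ)/def2-SVP, in electronic energy in the gas phase, raises the barrier, counted from the separated molecules, by 4.3 kcal/mol. And going from B3LYP-D3(BJ)/def2-SVP to ωB97X-D/def2-TZVP//B3LYP-D3(BJ)/def2-SVP, in electronic energy in the gas phase, raises the barrier, counted from the separated molecules, by 8.5 kcal/mol.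

What, then, are the barriers themselves? We write them on the board in one line, and with the saddle point and the minima on both sides kept as optimised at B3LYP-D3(BJ)/def2-SVP, the barrier in electronic energy above the separated molecules in the gas phase comes to 2.7 kcal/mol at B3LYP-D3(BJ)/def2-SVP, 13.3 kcal/mol at B3LYP/def2-SVP, 7.4 kcal/mol at B3LYP-D3(BJ)/def2-TZVP, 4.9 kcal/mol at PBE0-D3(BJ)/def2-TZVP, 7.0 kcal/mol at ωB97X-D/def2-SVP and 11.2 kcal/mol at ωB97X-D/def2-TZVP.

What does the step release at each of these levels? At the geometry's own level we have a reaction energy of -42.8 kcal/mol in electronic energy between the separate, relaxed molecules of the two sides at B3LYP-D3(BJ)/def2-SVP in the gas phase. Beside it we write a reaction energy of -33.1 kcal/mol in electronic energy between the separate, relaxed molecules of the two sides at B3LYP/def2-SVP//B3LYP-D3(BJ)/def2-SVP in the gas phase. Next in the column stands a reaction energy of -34.2 kcal/mol in electronic energy between the separate, relaxed molecules of the two sides at B3LYP-D3(BJ)/def2-TZVP//B3LYP-D3(BJ)/def2-SVP in the gas phase. Below that comes a reaction energy of -45.6 kcal/mol in electronic energy between the separate, relaxed molecules of the two sides at PBE0-D3(BJ)/def2-TZVP//B3LYP-D3(BJ)/def2-SVP in the gas phase. The remaining pair gives a reaction energy of -50.6 kcal/mol in electronic energy between the separate, relaxed molecules of the two sides at ωB97X-D/def2-SVP//B3LYP-D3(BJ)/def2-SVP in the gas phase and a reaction energy of -42.6 kcal/mol in electronic energy between the separate, relaxed molecules of the two sides at ωB97X-D/def2-TZVP//B3LYP-D3(BJ)/def2-SVP in the gas phase.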